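Start with the bonds in this reaction: `C[C:6]([C-:9](C#N)[N+:7](c1cccc(Cl)c1)=[CH2:2])=[O:4]>>C[C:6]1=[C:9](C#N)[N:7](c2cccc(Cl)c2)[CH2:2][O:4]1`. C2-O4 forms, and it is the one new bond the drawing asks of you. Now look along the chain that joins its two ends. N7-C2 drops to a single bond, C6-O4 drops to a single bond, and C9-C6 rises to a double bond. The formal charges on N7 and C9 are gone on the right-hand side. The product carries a five-membered ring. The step drawn here, read from left to right, is a ring closure of an acyl azomethine ylide to a 4-oxazoline.

So what do you want to know? How high is the barrier of this step? And when somebody quotes that barrier to you, which kind of energy do they mean, and where does the count start? One saddle point can carry several correct numbers. Fix the terms before you quote any of them. Unless something else is named, an energy here is an electronic energy at ωB97M-V/def2-TZVP on geometries from B3LYP-D3(BJ)/def2-SVP in the gas phase and a barrier is counted from the reactant at its lowest located minimum.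

Begin with the bare electronic energy: the calculation gives this step a barrier that comes to 4.6 kcal/mol above the reactant at its lowest located minimum, in electronic energy at ωB97M-V/def2-TZVP//B3LYP-D3(BJ)/def2-SVP in the gas phase. What happens when you bring in the vibrations? With the zero-point term you have a barrier that comes to 4.9 kcal/mol above the reactant at its lowest located minimum, in electronic energy with zero-point energy at ωB97M-V/def2-TZVP//B3LYP-D3(BJ)/def2-SVP in the gas phase. Take the next kind of energy, and the step shows a barrier that comes to 4.3 kcal/mol above the reactant at its lowest located minimum, in enthalpy at ωB97M-V/def2-TZVP//B3LYP-D3(BJ)/def2-SVP in the gas phase. Now the free energy: here you find a barrier that comes to 6.1 kcal/mol above the reactant at its lowest located minimum, in free energy (harmonic, 1 atm) at ωB97M-V/def2-TZVP//B3LYP-D3(BJ)/def2-SVP in the gas phase. Is the handling of the low modes a choice too? Yes, and with the treatment after Grimme the step has a barrier that comes to 5.6 kcal/mol above the reactant at its lowest located minimum, in free energy (low modes after Grimme, 1 atm) at ωB97M-V/def2-TZVP//B3LYP-D3(BJ)/def2-SVP in the gas phase.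

One choice remains. A standard state fixes the concentration or pressure at which the free energy of a species is quoted, and for dissolved species the convention is a fixed concentration, not a gas pressure. Put the harmonic free energy on that footing, and you have a barrier that comes to 6.1 kcal/mol above the reactant at its lowest located minimum, in free energy (harmonic, 1 M) at ωB97M-V/def2-TZVP//B3LYP-D3(BJ)/def2-SVP in the gas phase. The Grimme treatment on the same footing brings a barrier that comes to 5.6 kcal/mol above the reactant at its lowest located minimum, in free energy (low modes after Grimme, 1 M) at ωB97M-V/def2-TZVP//B3LYP-D3(BJ)/def2-SVP in the gas phase.

And the zero of the count? The reactant here is one molecule, with no second partner to place. The minimum at the reactant end of the path is a starting point of its own. Count from it, and you get a barrier that comes to 4.6 kcal/mol above the minimum at the reactant end of the path, in electronic energy at ωB97M-V/def2-TZVP//B3LYP-D3(BJ)/def2-SVP in the gas phase.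

Where does the step lead? The step shows a -9.4 kcal/mol reaction energy between the minima at the two ends of the path, in electronic energy at B3LYP-D3(BJ)/def2-SVP in the gas phase. The step ends on a -13.3 kcal/mol reaction energy between the minima at the two ends of the path, in electronic energy at ωB97M-V/def2-TZVP//B3LYP-D3(BJ)/def2-SVP in the gas phase.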